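As drawn, each of the two molecules carries one substituent, and both substituents stand on or next to reacting atoms. In the diene `[CH2:7]=[CH:1][C:9](=[CH2:2])OC(C)=O` the acetoxy group is bonded through its oxygen to C9, an inner carbon of the chain C2, C9, C1, C7. C2 and C7 are the two methylene ends: C2 is joined directly to C9, and C7 is joined to it through C1. In the dienophile `[CH2:8]=[CH:5][N+](=O)[O-]` the nitro group stands on C5, and its partner C8 is an unsubstituted methylene end. The two ends of the diene can meet the two carbons of the dienophile in two ways.

In the para reaction, `CC(=O)O[C:9]([CH:1]=[CH2:7])=[CH2:2].O=[N+]([O-])[CH:5]=[CH2:8]>>CC(=O)O[C:9]1=[CH:1][CH2:7][C@@H:5]([N+](=O)[O-])[CH2:8][CH2:2]1`, C7-C5 forms and C2-C8 forms, and C5 and C9 come to stand opposite each other in the new six-membered ring. The exo para path and the endo para path both lead to `CC(=O)OC1=CC[C@@H]([N+](=O)[O-])CC1`. In the meta reaction, `CC(=O)O[C:9]([CH:1]=[CH2:7])=[CH2:2].O=[N+]([O-])[CH:5]=[CH2:8]>>CC(=O)O[C:9]1=[CH:1][CH2:7][CH2:8][C@H:5]([N+](=O)[O-])[CH2:2]1`, C7-C8 forms and C2-C5 forms, and only C2 lies between C5 and C9 in the ring. As drawn, the endo meta path leads to `CC(=O)O[C:9]1=[CH:1][CH2:7][CH2:8][C@H:5]([N+](=O)[O-])[CH2:2]1` and the exo meta path to `CC(=O)O[C:9]1=[CH:1][CH2:7][CH2:8][C@@H:5]([N+](=O)[O-])[CH2:2]1`. On all four paths C1-C9 rises to a double bond, and C7-C1, C9-C2 and C5-C8 each drop to a single bond. At each transition state the reacting atoms form a ring of six atoms, and the names exo and endo separate the two paths of each regiochemistry.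

The forecaster reasoned that the acetoxy group would push electron density most strongly onto C2. It reasoned that the nitro group would make C8 the most electron-poor site of the dienophile. The forecaster expected that pairing C2 with C8 would give the para paths the advantage. The forecaster argued that the meta paths would pair C2 with the less electrophilic C5 and would lie noticeably higher in energy. The forecaster thought that contacts between the nitro group and the diene would put endo below exo within each regiochemistry. It judged that this gap would be smaller than the gap between the two regiochemistries. The forecaster expected that the four barriers would rise from endo para through exo para and endo meta to exo meta.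

Unless something else is named, an energy here is an electronic energy at ωB97M-V/def2-TZVP on geometries from B3LYP-D3(BJ)/def2-SVP in the gas phase, and a barrier is counted from the separated molecules. The blind forecast that the barriers would rise in the order the endo para path, the exo para path, the endo meta path and the exo meta path does not hold: in rising order of the barrier in electronic energy above the separated molecules at ωB97M-V/def2-TZVP//B3LYP-D3(BJ)/def2-SVP in the gas phase: the exo meta path, 12.5 kcal/mol, and the exo para path, 12.7 kcal/mol, and the endo para path, 13.3 kcal/mol, about the same; the endo meta path, 15.9 kcal/mol.

For the exo paths of the two regiochemistries, the barrier in electronic energy above the separated molecules at ωB97M-V/def2-TZVP//B3LYP-D3(BJ)/def2-SVP in the gas phase of the exo para path and that of the exo meta path lie 0.2 kcal/mol apart, which counts as about the same. The exo meta path and the exo para path lie too close to name a winner. The endo para path comes in beside the exo meta path: the barrier in electronic energy above the separated molecules at ωB97M-V/def2-TZVP//B3LYP-D3(BJ)/def2-SVP in the gas phase of the endo para path and that of the exo meta path lie 0.8 kcal/mol apart, which counts as about the same. The endo meta path has its own gap to the exo meta path: the barrier in electronic energy above the separated molecules at ωB97M-V/def2-TZVP//B3LYP-D3(BJ)/def2-SVP in the gas phase of the endo meta path lies 3.4 kcal/mol above that of the exo meta path.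

The bonds come next, and the charges are IAO charges and the bond orders are of Wiberg's kind, in the IAO basis, at B3LYP-D3(BJ)/def2-SVP. The transition state is early in all four paths. How far have the two new bonds come on each path? The two forming bonds have made 34% of their change in bond order on average at the transition state of the exo para path, and the two forming bonds have made 35% of their change in bond order on average at the transition state of the endo para path. For the meta regiochemistry, the two forming bonds have made 34% of their change in bond order on average at the transition state of the exo meta path, and the two forming bonds have made 34% of their change in bond order on average at the transition state of the endo meta path.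

The two new bonds of the para regiochemistry can be told apart. At the transition state of the exo para path, C2-C8 is further along than C7-C5, and at the transition state of the endo para path, C7-C5 is less advanced than C2-C8. How even are the two new bonds across the series? In rising order of the synchronicity at the transition state: the endo para path, 0.67; the exo para path, 0.76, and the endo meta path, 0.78, and the exo meta path, 0.79, about the same.

The reacting carbons can also be compared through their charges. On the dienophile, the calculation places a charge of -0.12 e on C5 at the transition state of the exo para path beside a charge of -0.24 e on C8. Next come a charge of -0.13 e on C5 at the transition state of the endo para path and a charge of -0.24 e on C8. The meta regiochemistry has a charge of -0.11 e on C5 at the transition state of the exo meta path and a charge of -0.25 e on C8, then a charge of -0.11 e on C5 at the transition state of the endo meta path and a charge of -0.27 e on C8. On the diene, the two methylene ends carry a charge of -0.27 e on C2 at the transition state of the exo para path and a charge of -0.24 e on C7. In the meta regiochemistry the same two ends carry a charge of -0.28 e on C2 at the transition state of the endo meta path and a charge of -0.25 e on C7.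

The products of the four paths can be set side by side as well. In rising order of the reaction energy in electronic energy between the separate, relaxed molecules of the two sides at ωB97M-V/def2-TZVP//B3LYP-D3(BJ)/def2-SVP in the gas phase: the endo para path, -53.3 kcal/mol, and the exo para path, -53.3 kcal/mol, and the endo meta path, -53.2 kcal/mol, and the exo meta path, -53.2 kcal/mol, about the same.

One further set of barriers remains, and the reader may hold it against the first. The calculation has a 6.2 kcal/mol barrier in electronic energy above the separated molecules at B3LYP-D3(BJ)/def2-SVP in the gas phase on the exo para path. Beside it stands a 5.8 kcal/mol barrier in electronic energy above the separated molecules at B3LYP-D3(BJ)/def2-SVP in the gas phase on the endo para path. Then comes an 8.1 kcal/mol barrier in electronic energy above the separated molecules at B3LYP-D3(BJ)/def2-SVP in the gas phase on the endo meta path. For the remaining path there is a 6.3 kcal/mol barrier in electronic energy above the separated molecules at B3LYP-D3(BJ)/def2-SVP in the gas phase on the exo meta path.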